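The bonds to be made and broken, named by their atom labels, are read from the drawn reaction `COC(=O)[CH:3]=[N+:8]=[N-:5].COC(=O)[C:4]#[N:2]>>COC(=O)[C@H:3]1[N:8]=[N:5][N:2]=[C:4]1C(=O)OC`. As drawn, from left to right, this step is a 1,3-dipolar cycloaddition of a diazo compound to a cyano group. On the left stands methyl diazoacetate, whose chain of C3, N8 and N5 ends in the terminal nitrogen N5; N8 carries the formal positive charge and N5 the formal negative one. C3 bears one hydrogen and a methyl ester group. The partner is methyl cyanoformate, in which the cyano carbon C4 bears a methyl ester group and is triply bonded to the terminal nitrogen N2. The right side shows a single neutral molecule, built on a five-membered ring of two carbon and three nitrogen atoms, which runs C3, N8, N5, N2, C4 and back to C3. Two bonds form: C3-C4 joins the two molecules at their carbon atoms, and N5-N2 joins them at nitrogen. No bond breaks. C3-N8 drops to a single bond. C4-N2, triple on the left, is drawn as a double bond on the right. The formal charges on N8 and N5 are absent from the product. The two methyl ester groups stand on the adjacent ring atoms C3 and C4. In the product C3 is a stereocentre, drawn with one configuration. The geometries, the harmonic frequencies and the energies all come from one level, B3LYP-D3(BJ)/def2-SVP in the gas phase; throughout this class two molecules become one; the two reaction energies told here are taken between the separate, relaxed molecules of the two sides, as the product side's energy less the reactant side's; 298.15 K, every species an ideal gas at 1 atm. The electronic reaction energy of this step, -7.3 kcal/mol, becomes 8.9 kcal/mol in free energy: the correction amounts to +16.2 kcal/mol. +13.9 kcal/mol is the entropy term by itself: two freely moving molecules have become one, which trades translation and rotation for vibration; the remaining +2.3 kcal/mol of the correction comes from zero-point energy and thermal enthalpy. Over all 22,021 computed steps in which two molecules become one, whatever their class, none larger than 28 non-hydrogen atoms, the correction has a median of +18.1 kcal/mol, and four in five lie between +16.1 kcal/mol and +19.7 kcal/mol; for a step whose class is not counted, that gives: electronic reaction energy plus 18.1 kcal/mol, margin 2.0 kcal/mol. That count is mostly of cycloadditions, though, and a whole class of any kind can lie outside its margin, often at about 15 kcal/mol. The 63 steps counted for this class have their median correction at +17.2 kcal/mol, and four in five of the corrections lie between +15.9 kcal/mol and +17.8 kcal/mol; this step lies inside that range. The finer rule puts the reaction energy in free energy of a further step of the class at its electronic reaction energy plus 17.2 kcal/mol, margin 1.3 kcal/mol, as far as that range reaches from the median; neither margin says how accurate a reaction energy is at this level: each measures the spread of the correction. This step by the coarser rule: 10.8 kcal/mol, against 8.9 kcal/mol from the calculation, a gap of 1.9 kcal/mol, inside that rule's margin of 2.0 kcal/mol. The class's rule on this step: -7.3 kcal/mol plus 17.2 kcal/mol gives 9.9 kcal/mol, 1.0 kcal/mol from the computed 8.9 kcal/mol, inside the class's margin of 1.3 kcal/mol; of the two the class's rule lands nearer.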